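Two phenyl groups sit on the reacting atoms of `c1ccc([C:9]2=[N:7][C@H:8](c3ccccc3)[CH2:6]2)cc1>>c1ccc([C:9](/[N:7]=[CH:8]\c2ccccc2)=[CH2:6])cc1`: one on C9, the other on C8. C8 carries a single hydrogen besides its phenyl group and is a stereocentre, drawn with a defined configuration. C6 is a methylene group with no substituent. N7 bears no group at all, only its two neighbours in the ring. The starting molecule is a ring of four atoms, three carbons and one nitrogen, with one carbon-nitrogen double bond in it. Going round, C9 is double-bonded to N7, N7 is joined to C8, C8 to C6, and C6 back to C9, so the two phenyl-bearing carbons stand on either side of the nitrogen. The reaction opens this ring: C6-C8 breaks, and the two carbons it joined become the two ends of an open chain. In the same step C9-N7 drops to a single bond, while C6-C9 rises to a double bond and N7-C8 rises to a double bond. In the product the C9-N7 single bond stands between two double bonds, C6 is a methylene end, and C8 is no longer a stereocentre.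

A card (the numbers of one class's reactions, counted together) of this reaction's class rests on 46 reactions that we have computed ourselves; each is, as drawn, a four-electron ring opening of a 1-azetine; they all start from a 1-azetine with a methoxy or phenyl group at position 2 and a group at position 4, or a 4-methyl-1-azetine with a second group at position 4; of each the card counts the path that forms the new carbon-nitrogen double bond in the (Z) form. A barrier counts from the minimum at the reactant end of the path; all energies are electronic, at ωB97M-V/def2-TZVP//B3LYP-D3(BJ)/def2-SVP in the gas phase. 37.6 kcal/mol is the card's median barrier, and 35.7 kcal/mol to 41.6 kcal/mol holds eight of ten of its barriers. The card checks itself: one member is left out and estimated by the median of the rest, and so each in turn; the mean miss is 1.8 kcal/mol, and for 65% of the members the estimate comes within two kcal/mol. The other members' median gives this reaction 37.6 kcal/mol. The barrier that the calculation finds for this reaction is 39.6 kcal/mol. This barrier lies inside the span in which eight of ten of the card's barriers lie. By 2.0 kcal/mol the estimate is too low: a miss about as large as the card's mean error, 1.8 kcal/mol. At the saddle point, C6-C8 spans 2.15 Å to 2.19 Å over the card's middle eight tenths, is estimated at 2.17 Å and calculated at 2.17 Å.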